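Bonds first, named by their labels, and you read them off this drawing: `CS(=O)(=O)/[CH:8]=[CH:9]/[CH:2]=[CH2:1].C[N:7]=[O:3]>>CS(=O)(=O)[C@@H:8]1[CH:9]=[CH:2][CH2:1][N:7](C)[O:3]1`. As drawn, from left to right, this step is a hetero-Diels-Alder reaction of a diene with a heterodienophile.

What stands on the left? The diene is a chain of four carbons, C8, C9, C2 and C1, drawn with double bonds at C8-C9 and C1-C2. C8 carries a methylsulfonyl group and one hydrogen, and C1 is a methylene end. Its partner is nitrosomethane: N7 is double-bonded to O3 and carries a methyl group. And on the right? One molecule, a six-membered ring with its nitrogen and oxygen side by side. Which bonds are new? Two form: C1-N7 joins the methylene end to the nitrogen, and C8-O3 joins the carbon with the methylsulfonyl group to the oxygen. Which are gone? No pair of atoms comes apart here, but three drawn double bonds are gone: C8-C9 drops to a single bond, C1-C2 drops to a single bond, and N7-O3 drops to a single bond. C2-C9 rises to a double bond, the one double bond of the ring. N7 now has three single bonds, to its methyl group, C1 and O3. C8 has become a stereocentre, drawn as one configuration.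

By reaction energy is meant the difference between the separate, relaxed molecules of the two sides; the comparison is of electronic energies in the gas phase; both levels are run on one set of geometries, from B3LYP-D3(BJ)/def2-SVP. At B3LYP/def2-SVP this step's reaction energy is -31.0 kcal/mol; at B3LYP-D3(BJ)/def2-SVP it is -38.4 kcal/mol: a shift of -7.4 kcal/mol. Over 648 counted steps of this class, the median shift is -6.7 kcal/mol and eight of ten fall between -8.3 kcal/mol and -5.1 kcal/mol; this step, one of those counted, lies inside that span. With a further step of this class in hand, its reaction energy at B3LYP/def2-SVP less 6.7 kcal/mol stands for the one at B3LYP-D3(BJ)/def2-SVP, give or take 1.6 kcal/mol, that span's farthest reach from its median; it is the shift's spread that the margin measures: how near either level comes to the true value is another matter. Worked on this step, -31.0 kcal/mol less 6.7 kcal/mol makes -37.7 kcal/mol; the value computed at B3LYP-D3(BJ)/def2-SVP is -38.4 kcal/mol, a gap of 0.7 kcal/mol, inside the margin.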